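Which bonds have to be made and broken in `Clc1ccc([Se@@:4]([CH2:3][CH3:8])=[O:9])cc1>>[CH2:8]=[CH2:3].Clc1ccc([Se:4][OH:9])cc1`? H8-O9 forms, while H8-C8 and C3-Se4 break. Read from the drawing, Se4 begins with three groups on it: O9, the ethyl chain through C3, and the chlorophenyl ring. H8 starts on C8, the end carbon of that chain, and finishes on O9. The two carbons leave as ethene, and C8-C3 rises to a double bond, while Se4-O9 drops to a single bond. Se4 keeps the ring and O9, which now carries the former H8. The step drawn here, read from left to right, is a selenoxide syn elimination.

What has to be known next? How high does the saddle point stand, and is that height one number or several? Does it stay put when the energy is worked out by another method on the same structures? Where does the path end?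

Before any height can be quoted, its terms need fixing: the level is ωB97M-V/def2-TZVP//B3LYP-D3(BJ)/def2-SVP in the gas phase and the energies are given in electronic energy, unless something else is named; a barrier is counted from the reactant at its lowest located minimum. On those terms, the calculation arrives at a 26.7 kcal/mol barrier in electronic energy above the reactant at its lowest located minimum at ωB97M-V/def2-TZVP//B3LYP-D3(BJ)/def2-SVP in the gas phase.

That is one figure from one method. What becomes of it if the structures stay exactly as they are and the energy alone is evaluated anew? With the saddle point and the minima on both sides kept as optimised at B3LYP-D3(BJ)/def2-SVP, the barrier in electronic energy above the reactant at its lowest located minimum in the gas phase comes to 18.9 kcal/mol at B3LYP-D3(BJ)/def2-SVP, 21.4 kcal/mol at B3LYP/6-31G(d), 21.7 kcal/mol at B3LYP-D3(BJ)/def2-TZVP, 23.4 kcal/mol at PBE0-D3(BJ)/def2-TZVP and 26.7 kcal/mol at ωB97M-V/def2-TZVP. A sceptic who trusts differences can take them one by one: set against B3LYP-D3(BJ)/def2-SVP, B3LYP/6-31G(d)//B3LYP-D3(BJ)/def2-SVP raises the barrier, counted from the reactant at its lowest located minimum, by 2.5 kcal/mol, both in electronic energy in the gas phase. Next, set against B3LYP-D3(BJ)/def2-SVP, B3LYP-D3(BJ)/def2-TZVP//B3LYP-D3(BJ)/def2-SVP raises the barrier, counted from the reactant at its lowest located minimum, by 2.8 kcal/mol, both in electronic energy in the gas phase. And for the remaining comparison, set against B3LYP-D3(BJ)/def2-SVP, PBE0-D3(BJ)/def2-TZVP//B3LYP-D3(BJ)/def2-SVP raises the barrier, counted from the reactant at its lowest located minimum, by 4.5 kcal/mol, both in electronic energy in the gas phase.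

One question stays open: where does the step lead? The step shows a -1.6 kcal/mol reaction energy in electronic energy between the minima at the two ends of the path at B3LYP-D3(BJ)/def2-SVP in the gas phase. The step has a 0.2 kcal/mol reaction energy in electronic energy between the minima at the two ends of the path at ωB97M-V/def2-TZVP//B3LYP-D3(BJ)/def2-SVP in the gas phase.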